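What happens to the barrier of this step when one set of geometries is treated by two kinds of calculation, and what do I allow for on a next step of its class?

Start with the groups around the reacting atoms, as the reaction draws them: `C[C:3](=O)[CH:9](O)[C:8](N)=[O:1]>>C[C:3](=O)[O:1]/[C:8](N)=[CH:9]/O`.

The steps of its class are taken from two public data sets and computed anew: those in which the same pattern of bonds between the same elements forms, breaks and changes in order.

Let us read the reactant slowly, from the left. C3 carries a methyl group and a doubly bonded oxygen, so it is the carbon of an acetyl group. C9 stands next to it and bears one hydrogen and a hydroxyl group; it is bonded to both C3 and C8. C8 is the carbon of a primary amide: it carries an amino group and a double bond to O1. O1 is the amide oxygen, and in the reactant its only bond partner is C8. Follow the chain from C3 to O1 and it runs through C9 and C8, so the acetyl group and the amide oxygen stand at the two ends of a run of four atoms. Neither side of the reaction carries a formal charge, and both sides have the same atoms: one molecule rearranges, and no partner comes in or leaves.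

Now the changes. C9-C3 breaks and C3-O1 forms, which hands the acetyl group from carbon to oxygen, with its methyl group and its own oxygen untouched. C8-O1 drops to a single bond, and C9-C8 rises to a double bond. The product is therefore an ester at O1, and O1 now links C3 to C8. The new carbon-carbon double bond has the amino group on C8 and the hydroxyl group and hydrogen on C9. At the saddle point, C3, C9, C8 and O1 make up a ring of four atoms.

Barriers from the minimum at the reactant end of the path, in electronic energy, in the gas phase, on geometries optimised at B3LYP-D3(BJ)/def2-SVP.

The barrier of this step: 60.2 kcal/mol at B3LYP/def2-SVP; 60.4 kcal/mol at B3LYP-D3(BJ)/def2-SVP; the move, +0.2 kcal/mol.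

The class's own record, 241 steps computed alike: a median move of +0.3 kcal/mol, eight of ten from -0.4 kcal/mol to +0.7 kcal/mol: this step lies inside that span.

The class's median move, +0.3 kcal/mol, is small: what counts on a next step of this class computed alike is the allowance: the barrier at B3LYP/def2-SVP with the median added came within 0.7 kcal/mol of the barrier at B3LYP-D3(BJ)/def2-SVP in eight of ten or more of these steps.

This step's own sum, 60.5 kcal/mol, misses its barrier at B3LYP-D3(BJ)/def2-SVP by 0.1 kcal/mol: within the allowance; taken as it is, the barrier at B3LYP/def2-SVP misses that at B3LYP-D3(BJ)/def2-SVP by 0.2 kcal/mol; this step is one of the 241 steps counted.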